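`C[C:8]#[CH:7].C1CC1[S:4][OH:6]>>C/[CH:8]=[CH:7]/[S@:4](C1CC1)=[O:6]`

`C[C:8]#[CH:7].C1CC([S:4][OH:6])C1>>C/[CH:8]=[CH:7]/[S@@:4](C1CCC1)=[O:6]`

Read from left to right, both reactions drawn here are of one class: each is a syn addition of a sulfenic acid to an alkyne over five centres, giving the vinyl sulfoxide.

Both reactions start from the same alkyne, propyne, in which C8 bears the methyl group and C7 is the terminal carbon with its hydrogen. The partner in each is a sulfenic acid, with S4 bonded to O6 and O6 bonded to H6. The same bonds change in both reactions: O6-H6 breaks, C8-H6 forms and C7-S4 forms. C8-C7, a triple bond in the alkyne, is a double bond in the product, and S4-O6 goes from a single bond to a double bond. One group differs between the two. The cyclopropyl member carries a ring of three carbons, the cyclobutyl member a ring of four. In each, the ring is bonded through one of its carbons to S4, an atom that gains a bond. The products are vinyl sulfoxides: S4 holds O6, the ring and C7, and C7 is double-bonded to C8, which bears the former H6 and the methyl group.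

All barriers here are electronic energies in the gas phase; which barrier is the lower is said only for gaps over 1.0 kcal/mol; the zero of both barriers is the separated molecules; the geometries come from B3LYP-D3(BJ)/def2-SVP for both levels.

At B3LYP-D3(BJ)/def2-SVP one finds a barrier of 11.8 kcal/mol for the cyclopropyl member and of 11.2 kcal/mol for the cyclobutyl member, a gap of 0.6 kcal/mol: too close to call.

The cyclopropyl member comes to a barrier of 19.0 kcal/mol at ωB97M-V/def2-TZVP, the cyclobutyl member to one of 17.0 kcal/mol, a gap of 2.0 kcal/mol with the cyclobutyl member as the lower.

The change from B3LYP-D3(BJ)/def2-SVP to ωB97M-V/def2-TZVP moves the cyclopropyl member's barrier by +7.2 kcal/mol and the cyclobutyl member's by +5.8 kcal/mol; the gap between the two, counted as the cyclobutyl member's barrier less the cyclopropyl member's, changes from -0.6 kcal/mol to -2.0 kcal/mol, by 1.4 kcal/mol.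

For the 274 pairs counted in this class, which 197 reactions make up, a barrier's move has a median size of 6.2 kcal/mol, a gap's move one of 0.3 kcal/mol, and eight of ten gaps move by no more than 0.8 kcal/mol; the order that is called at B3LYP-D3(BJ)/def2-SVP, in 119 pairs, stands at ωB97M-V/def2-TZVP in 107, is turned round in none and is too close to call in 12; this pair is one of those counted.

Turning to a further pair of the class, take the gap at B3LYP-D3(BJ)/def2-SVP as the estimate of the gap at ωB97M-V/def2-TZVP, usually to within 0.8 kcal/mol; a single barrier is another matter: its median move, 6.2 kcal/mol, is at least twice the gap's, 0.3 kcal/mol; the 0.8 kcal/mol comes from the spread of the gaps' moves and says nothing of the error of either level.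

The gap of this pair moves by 1.4 kcal/mol, which lies beyond the 0.8 kcal/mol that covers eight cases of ten; too close to call at B3LYP-D3(BJ)/def2-SVP, the pair's order is called at ωB97M-V/def2-TZVP: the cyclobutyl member has the lower barrier.

How often such an estimate holds was counted on some computed cases of the class; for further cases it may hold less often.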